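`C[c:8]1o[c:2](C)[c:6](C)[c:4]1N`

Bonds to make and rework, by label: C8-C2, C8-C4, C4-C6 and C2-C6, in `C[c:8]1o[c:2](C)[c:6](C)[c:4]1N>>C[C@@:8]12O[C@:2]1(C)[C:6](C)=[C:4]2N`.

A carbon-carbon bond forms, an aromatic carbon-carbon bond becomes a double bond, two aromatic carbon-carbon bonds become single bonds and two aromatic carbon-oxygen bonds become single bonds: this pattern the step shares with the other members of its class, steps that start from one molecule, all from a public data set, all recomputed at one level. The sorting looks at the changing bonds and at which of them share an atom, at nothing beyond in the molecule; the members hold up to 10 non-hydrogen atoms.

The reactant is a furan, a five-membered ring running from C8 through the oxygen to C2, on to C6 and C4, and back to C8. C8, C2 and C6 each carry a methyl group, and C4 carries an amino group. C8 and C2 are the two ring carbons bonded to the oxygen, and in the furan they have no bond to each other. C8-C2 forms across the ring. C8-C4 drops to a single bond, C2-C6 drops to a single bond, and C4-C6 rises to a double bond. The product is bicyclic, with two new rings sharing C8-C2: a three-membered ring of C8, C2 and the oxygen, and a four-membered ring of C8, C2, C6 and C4. C8 and C2 each now bear a methyl group, the oxygen and two ring carbons. The new double bond C4-C6 has the amino group on C4 and the methyl group on C6.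

In this class one molecule passes through the saddle point; its barriers here are measured from the minimum at the reactant end of the path, at B3LYP-D3(BJ)/def2-SVP, gas phase, on that level's own geometries and harmonic frequencies. No vibration is ever at rest; what all of them keep at absolute zero is the zero-point energy, and its change enters the barrier. This step's barrier is 97.3 kcal/mol in electronic energy and 94.1 kcal/mol with zero-point energy: a correction of -3.2 kcal/mol. Four in five of 57 counted steps of the class show a correction from -3.2 kcal/mol to -2.1 kcal/mol, median -2.8 kcal/mol; this step's correction lies at the lower end of that range. Taking 2.8 kcal/mol off the electronic barrier of each of these steps gave the one with zero-point energy to within 0.7 kcal/mol in at least four cases in five: the margin to keep. What the median correction gives here, 94.5 kcal/mol, misses the computed 94.1 kcal/mol by 0.4 kcal/mol: inside the margin.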